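The path starts at its reactant end, where every bond stands as drawn on the left of this scheme: `C[S:9]Cc1ccccc1F.C[CH:5](C)[Cl:3]>>C[S@+:9](Cc1ccccc1F)[CH:5](C)C.[Cl-:3]`. The step drawn here, read from left to right, is a bimolecular alkylation of a sulfide by an alkyl halide to a sulfonium salt.

The left side holds two molecules and no formal charge. In the sulfide, S9 is joined to two carbons: a methyl group and a methylene group. That methylene group is attached to a six-membered benzene ring, and the fluorine stands on the ring carbon next to the one bearing the methylene group. The alkyl halide is a three-carbon chain with its chlorine on the middle carbon, so C5 bears Cl3, one hydrogen and two methyl groups.

The right side holds two ions. S9 now has three different carbon neighbours, the methyl group, the methylene group and C5, and it carries a formal positive charge. Cl3 stands alone as a chloride ion with a formal negative charge. Two bonds are therefore at stake: S9-C5 forms and C5-Cl3 breaks. C5 is the atom that both bonds share. The methyl groups, the methylene group and the ring keep their connections on both sides.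

Following these bonds in numbers takes two conventions. Unless something else is named, an energy here is an electronic energy at B3LYP-D3(BJ)/ma-def2-SVP (with p functions on hydrogen) in a conductor-like polarizable continuum model of acetonitrile, and a barrier is counted from the complex of the two partners; the geometries were optimised in that medium too. Charges are IAO charges and bond orders are Wiberg bond orders in the IAO basis.

The atoms to watch along the path are S9, C5 and Cl3. At 2% of the stretch of the path in which the bonds change the electronic energy at B3LYP-D3(BJ)/ma-def2-SVP (with p functions on hydrogen) in a conductor-like polarizable continuum model of acetonitrile is 6.5 kcal/mol above the complex of the two partners, with S9-C5 at 3.11 Å (bond order 0.02), C5-Cl3 at 2.02 Å (0.81).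

Where on the way does the transition state lie? The transition state lies at 47% of the stretch of the path in which the bonds change.

And how far have the bond changes themselves come there? Judged by how far the bond changes have come at the transition state, 48% on average (under 40% early, over 60% late), the transition state is central; the per cent of the stretch says where it lies on the way, which is another measure.

Which of the two bonds has come further at that point? C5-Cl3 is further along than S9-C5 at the transition state.

How high does the transition state stand? The calculation gives a barrier of 17.8 kcal/mol in electronic energy above the complex of the two partners at B3LYP-D3(BJ)/ma-def2-SVP (with p functions on hydrogen) in a conductor-like polarizable continuum model of acetonitrile. Beside it stands a barrier of 26.5 kcal/mol in electronic energy above the complex of the two partners at ωB97M-V/def2-TZVP//B3LYP-D3(BJ)/ma-def2-SVP (with p functions on hydrogen) in a conductor-like polarizable continuum model of acetonitrile.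

Do S9-C5 and C5-Cl3 change together along the path, or one after the other? Along the path S9-C5 lags behind C5-Cl3. C5-Cl3 is half changed at 36% of the stretch of the path in which the bonds change, and S9-C5 is half changed at 61% of that stretch.

Beyond the transition state, S9-C5 and C5-Cl3 are the bonds to read again. At 74% of the stretch of the path in which the bonds change the electronic energy at B3LYP-D3(BJ)/ma-def2-SVP (with p functions on hydrogen) in a conductor-like polarizable continuum model of acetonitrile is 12.8 kcal/mol above the complex of the two partners, with S9-C5 at 2.35 Å (bond order 0.61), C5-Cl3 at 2.86 Å (0.09). The point at 74% of that stretch is not the path's end: its energy stands 19.2 kcal/mol above the minimum at the product end of the path. The whole path has a reaction energy of -6.4 kcal/mol in electronic energy between the minima at the two ends of the path at B3LYP-D3(BJ)/ma-def2-SVP (with p functions on hydrogen) in a conductor-like polarizable continuum model of acetonitrile.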